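Take nothing on trust, and begin with what is drawn. At the reactant end of the path stands the anion `COC(=O)c1ccc([CH2:1][C:2](=[O:5])[N-:9][O:7][C:6](C)=O)cc1`. Its benzene ring carries two groups at positions para to each other: the ester group and the methylene carbon C1. C1 is bonded to the carbonyl carbon C2, which holds O5 by a double bond and is joined to N9 by a single bond. N9 bears the formal negative charge and is bonded to O7, and O7 is bonded to C6, the carbonyl carbon of an acetyl group.

The whole step as drawn is `COC(=O)c1ccc([CH2:1][C:2](=[O:5])[N-:9][O:7][C:6](C)=O)cc1>>COC(=O)c1ccc([CH2:1][N:9]=[C:2]=[O:5])cc1.C[C:6](=O)[O-:7]`. The step drawn here, read from left to right, is a Lossen rearrangement of an O-acyl hydroxamate anion to an isocyanate and a carboxylate ion.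

Compare the two sides atom by atom. Read from left to right, C1-N9 forms, C1-C2 breaks and N9-O7 breaks. C2-N9 rises to a double bond. So C1 trades C2 for N9 as its partner. O7 goes off with C6 in the carboxylate ion `CC(=O)[O-]`, and the isocyanate `COC(=O)c1ccc([CH2:1][N:9]=[C:2]=[O:5])cc1` keeps the ring, the ester group and C1. The drawing alone gives no energy and no order of events.

Figures come next, so their terms come first. What follows is electronic energy at B3LYP-D3(BJ)/ma-def2-SVP (with p functions on hydrogen) in a conductor-like polarizable continuum model of water wherever nothing else is named, with each barrier counted from the minimum at the reactant end of the path; the geometries were optimised in that medium too. By bond order is meant the Wiberg bond order in the IAO basis.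

Where do C1-N9, C1-C2 and N9-O7 stand near the start of the stretch? Once 1% of the stretch of the path in which the bonds change lies behind, the electronic energy at B3LYP-D3(BJ)/ma-def2-SVP (with p functions on hydrogen) in a conductor-like polarizable continuum model of water has come to 8.9 kcal/mol above the minimum at the reactant end of the path; C1-N9 measures 2.35 Å (bond order 0.03), C1-C2 measures 1.58 Å (0.89), N9-O7 measures 1.63 Å (0.80).

How high is the barrier that this anion has to cross? The calculation finds a barrier of 26.7 kcal/mol at B3LYP-D3(BJ)/ma-def2-SVP (with p functions on hydrogen) in a conductor-like polarizable continuum model of water, in electronic energy, above the minimum at the reactant end of the path. Beside it stands a barrier of 30.9 kcal/mol at ωB97M-V/def2-TZVP//B3LYP-D3(BJ)/ma-def2-SVP (with p functions on hydrogen) in a conductor-like polarizable continuum model of water, in electronic energy, above the minimum at the reactant end of the path.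

Where on the way does the transition state lie? The transition state comes at 41% of the stretch of the path in which the bonds change.

And how far have the bond changes come there? Judged by how far the bond changes have come at the transition state, 49% on average (under 40% early, over 60% late), the transition state is central; the per cent of the stretch says where it lies on the way, which is another measure. The path runs in one stage.

At the transition state itself, which of N9-O7 and C1-N9 has come further? At the transition state, N9-O7 is further along than C1-N9.

Does that pair stay in the same order along the whole path, or do the two bonds change together? Along the path C1-N9 lags behind N9-O7.

Where does each of the three bonds reach its midpoint? N9-O7 reaches half of its change at 30% of the stretch of the path in which the bonds change, C1-C2 reaches half of its change at 44% of that stretch and C1-N9 reaches half of its change at 58% of that stretch.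

What remains of C1-C2 and N9-O7 toward the close of the stretch, and what has become of C1-N9? Once 97% of the stretch of the path in which the bonds change lies behind, the electronic energy at B3LYP-D3(BJ)/ma-def2-SVP (with p functions on hydrogen) in a conductor-like polarizable continuum model of water has come to 11.5 kcal/mol below the minimum at the reactant end of the path; C1-N9 measures 1.52 Å (bond order 0.87), C1-C2 measures 2.15 Å (0.05), N9-O7 measures 2.75 Å (0.01).

At 97% of that stretch the path is not yet at its end: the energy there lies 20.2 kcal/mol above the minimum at the product end of the path. In the calculation, the step has a reaction energy of -31.7 kcal/mol at B3LYP-D3(BJ)/ma-def2-SVP (with p functions on hydrogen) in a conductor-like polarizable continuum model of water, in electronic energy, between the minima at the two ends of the path.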